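At the reactant end of the path stand two molecules, `COC(=O)c1nccnn1` and `C=C(C)[N+](=O)[O-]`, with no bond yet between them. The reaction as drawn is `COC(=O)[c:11]1[n:2][cH:3][cH:10][n:5][n:9]1.C[C:4]([N+](=O)[O-])=[CH2:1]>>COC(=O)[C@:11]12[N:2]=[CH:3][C@H:10]([N:5]=[N:9]1)[CH2:1][C@:4]2(C)[N+](=O)[O-]`. The step drawn here, read from left to right, is a Diels-Alder reaction of an azine with an alkene.

The six-membered ring of the azine runs C11, N2, C3, C10, N5, N9 and back to C11, so it holds three nitrogen atoms: N9 and N5 are neighbours, and N2 stands between C11 and C3. The ester group sits on C11, and C3 and C10 each carry a hydrogen. In the alkene, C4 bears a methyl group and the nitro group, while C1 is the methylene end.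

Two bonds form, C11-C4 and C10-C1. C11 and C10 are separated by two atoms on either side of the ring, N2 and C3 on one side, N9 and N5 on the other. In the drawn product these two carbons are bridgeheads joined by three bridges of two atoms each: N2 and C3, N9 and N5, C1 and C4. Any two of the bridges close a six-membered ring with the bridgeheads. C11 and C4 each have four neighbours other than hydrogen in that structure, C10 keeps its hydrogen, and C1 keeps two. As drawn, N2-C3 and N9-N5 are double bonds there, while C11-N2, C11-N9, C3-C10, N5-C10 and C4-C1 are single bonds.

What follows is electronic energy at B3LYP-D3(BJ)/def2-SVP in the gas phase wherever nothing else is named, with each barrier counted from the complex of the two partners. The bond orders are of Wiberg's kind, in the IAO basis. The atoms to watch on the climb are C11 with C4 and C10 with C1. 25% into the stretch of the path in which the bonds change, the electronic energy at B3LYP-D3(BJ)/def2-SVP in the gas phase stands at 17.3 kcal/mol above the complex of the two partners; C11-C4 is 2.56 Å long (bond order 0.10), C10-C1 is 2.30 Å long (0.17).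

Where does the transition state lie? The transition state comes at 49% of the stretch of the path in which the bonds change. How high does it stand? The transition state carries a 23.8 kcal/mol barrier in electronic energy above the complex of the two partners at B3LYP-D3(BJ)/def2-SVP in the gas phase. Beside it stands a 26.7 kcal/mol barrier in electronic energy above the complex of the two partners at ωB97M-V/def2-TZVP//B3LYP-D3(BJ)/def2-SVP in the gas phase. How far have the bond changes come there? Judged by how far the bond changes have come at the transition state, 41% on average (under 40% early, over 60% late), the transition state is central; the per cent of the stretch says where it lies on the way, which is another measure. Along the path the bonds change in one stage.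

The pairs to read are again C11 with C4 and C10 with C1. 97% into the stretch of the path in which the bonds change, the electronic energy at B3LYP-D3(BJ)/def2-SVP in the gas phase stands at 1.9 kcal/mol above the complex of the two partners; C11-C4 is 1.77 Å long (bond order 0.80), C10-C1 is 1.57 Å long (0.93). At 97% of that stretch the path is not yet at its end: the energy there lies 5.1 kcal/mol above the minimum at the product end of the path. The step carries a reaction energy in electronic energy between the minima at the two ends of the path at B3LYP-D3(BJ)/def2-SVP in the gas phase that comes to -3.2 kcal/mol. For steps of this kind the more reliable ωB97M-V/def2-TZVP puts the reaction energy about 6 kcal/mol lower than B3LYP-D3(BJ)/def2-SVP does, which would make it about -9 kcal/mol for this step.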